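The bonds to be made and broken are read from the drawing: `Brc1ccc([C:4]#[N+:1][N-:5][C:8](c2ccccc2)=[O:7])cc1>>Brc1ccc(-[c:4]2[o:7][c:8](-c3ccccc3)[n:5][n:1]2)cc1`. As drawn, from left to right, this step is a ring closure of an N-acyl nitrile imine to a 1,3,4-oxadiazole.

The one bond that is new on the product side is C4-O7, between two atoms that are not bonded to each other in the reactant. No link between two atoms is gone in the drawing; what is lost is multiple bonding. The reactant is an open chain that runs from C4 through N1 and N5 to C8 and ends at O7. C4 is joined to N1 by a triple bond, N1 carries a formal positive charge and N5 a formal negative charge, and C8 is a carbonyl carbon, double-bonded to O7. The product is a neutral molecule with no formal charges, and its central unit is a five-membered ring of two carbons, two nitrogens and one oxygen. In that ring O7 is bonded to both C4 and C8. C4-N1 is drawn as a triple bond in the reactant and as a double bond in the product. C8-O7 drops to a single bond. N5-C8 rises to a double bond. C4 bears a para-bromophenyl group, C8 bears an unsubstituted phenyl group, and N1 and N5 carry no substituent.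

Electronic energies in the gas phase are used throughout; both levels are run on one set of geometries, from B3LYP-D3(BJ)/def2-SVP; a reaction energy is the difference between the reactant and the product, each at its lowest located minimum. From B3LYP-D3(BJ)/def2-SVP to ωB97M-V/def2-TZVP this step's reaction energy goes from -32.7 kcal/mol to -41.6 kcal/mol: a shift of -8.9 kcal/mol. Over 134 counted steps of this class, the shift has a median of -8.9 kcal/mol, eight of ten from -9.7 kcal/mol to -8.1 kcal/mol; this step is among those counted and lies inside that span. Given a further step of the class, the reaction energy at ωB97M-V/def2-TZVP is estimated as the one at B3LYP-D3(BJ)/def2-SVP less 8.9 kcal/mol, with a margin of 0.8 kcal/mol, as far as that span reaches from the median; the margin is on the shift between the two levels alone, not on how accurate either level is. Worked on this step, -32.7 kcal/mol less 8.9 kcal/mol makes -41.6 kcal/mol: the value at ωB97M-V/def2-TZVP, to the tenth.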